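What sits on and next to the reacting atoms in `C[N+:9]([C-:1](c1cccc(F)c1)[CH:3]=[CH2:5])=[CH2:8]>>C[N:9]1[C:1](c2cccc(F)c2)=[CH:3][CH2:5][CH2:8]1`? The two atoms that meet, C8 and C5, are both methylene ends. C8 is double-bonded to N9, which bears a methyl group and a formal positive charge. C5 is double-bonded to C3, and C3 is joined to C1, which bears a meta-fluorophenyl group and a formal negative charge.

As drawn, from left to right, this step is a 1,5-electrocyclisation of a C-vinyl azomethine ylide.

What is the molecule on each side? The left side is one open-chain molecule, neutral overall, with its two opposite formal charges on neighbouring atoms, N9 and C1. The right side is also one neutral molecule, and it holds a ring of five atoms, four carbons and one nitrogen.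

Which bond is new on the product side? C8-C5 forms and closes the ring.

Which bonds are gone? None of the links between two atoms is lost outright, and three of them change as drawn. N9-C8 drops to a single bond. C3-C5 drops to a single bond. C1-C3 rises to a double bond.

What becomes of the formal charges? On the right, N9 and C1 carry none, and the fluorophenyl group stands on C1, one end of the new double bond.

Both reaction energies are differences between the reactant and the product, each at its lowest located minimum, product side less reactant side; in this class one molecule becomes another; a single level serves throughout, B3LYP-D3(BJ)/def2-SVP in the gas phase, for geometries and harmonic frequencies too; each species counts as an ideal gas at 1 atm, 298.15 K. This step's reaction energy is -38.3 kcal/mol in electronic energy and -35.7 kcal/mol in free energy: a correction of +2.6 kcal/mol. By itself the entropy term is +1.1 kcal/mol: no molecule is gained or lost, so little free motion is traded for vibration or back; beside the entropy term stands +1.5 kcal/mol of zero-point energy and thermal enthalpy.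

Class aside, over 14,077 computed steps in which one molecule becomes another, none larger than 26 non-hydrogen atoms, the middle one of the corrections is 0.0 kcal/mol; four in five stay between -1.7 kcal/mol and +2.8 kcal/mol; where no class is known, nothing is added to the electronic reaction energy; keep a margin of 2.8 kcal/mol. Counting this class alone, 124 steps give a median correction of +2.7 kcal/mol, four in five between +2.1 kcal/mol and +3.2 kcal/mol; this step lies inside that range. With the class known, add 2.7 kcal/mol to a further step's electronic reaction energy to get the one in free energy, with a margin of 0.6 kcal/mol, as far as that range reaches from the median; what the margin covers is the correction's spread, not the error of a reaction energy.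

On this step the coarser rule adds nothing: -38.3 kcal/mol against -35.7 kcal/mol computed, 2.6 kcal/mol apart, inside the coarser rule's margin of 2.8 kcal/mol. The class's rule on this step: -38.3 kcal/mol plus 2.7 kcal/mol gives -35.6 kcal/mol, 0.1 kcal/mol from the computed -35.7 kcal/mol, inside the class's margin of 0.6 kcal/mol; the nearer estimate is the class's.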